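Which bonds have to be made, and which broken, in `[N-:7]=[N+:2]=[O:5].C[Si](C)(C)CC[C:4]#[CH:3]>>C[Si](C)(C)CC[c:4]1[o:5][n:2][n:7][cH:3]1`? Two bonds have to be made, O5-C4 and N7-C3. Each joins an end atom of the three-atom chain O5, N2, N7 to a carbon of the triple bond. O5 goes to C4, which carries the two-carbon chain ending in the trimethylsilyl group, and N7 goes to C3, which carries the hydrogen. As drawn, no bond breaks outright: O5-N2, N2-N7 and C4-C3 all stay in the product, each between the same two atoms. The product holds a five-membered ring of C3, C4, O5, N2 and N7.

As drawn, from left to right, this step is a 1,3-dipolar cycloaddition of nitrous oxide to an alkyne.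

Where do the structures come from? The saddle point and the minima on both sides were optimised at B3LYP-D3(BJ)/def2-SVP. At the saddle point the reacting atoms form a ring of five atoms. Every other level taken up here is a single point on those same structures.

What does each of those levels do to the barrier, and what barrier does each one then give? What follows is electronic energy at B3LYP-D3(BJ)/def2-SVP in the gas phase, with each barrier counted from the separated molecules, wherever nothing else is named.

The levels go one functional after another, and within a functional one basis set after another. The opening step is a change of basis set alone: set against B3LYP-D3(BJ)/def2-SVP, B3LYP-D3(BJ)/def2-TZVP//B3LYP-D3(BJ)/def2-SVP raises the barrier, counted from the separated molecules, by 3.0 kcal/mol; both barriers are in electronic energy in the gas phase. A change of functional on the original basis set comes next: set against B3LYP-D3(BJ)/def2-SVP, PBE0-D3(BJ)/def2-SVP//B3LYP-D3(BJ)/def2-SVP moves the barrier, counted from the separated molecules, by 0.4 kcal/mol: the two values count as about the same; both barriers are in electronic energy in the gas phase. On that second functional the basis set changes as well: set against B3LYP-D3(BJ)/def2-SVP, PBE0-D3(BJ)/def2-TZVP//B3LYP-D3(BJ)/def2-SVP raises the barrier, counted from the separated molecules, by 2.7 kcal/mol; both barriers are in electronic energy in the gas phase. The remaining level differs in both functional and basis set: set against B3LYP-D3(BJ)/def2-SVP, M06-2X/6-31G(d)//B3LYP-D3(BJ)/def2-SVP raises the barrier, counted from the separated molecules, by 3.5 kcal/mol; both barriers are in electronic energy in the gas phase.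

How high, then, does the saddle point stand? In the calculation the step has a barrier that comes to 22.0 kcal/mol in electronic energy above the separated molecules at B3LYP-D3(BJ)/def2-SVP in the gas phase. The same structures then carry a barrier that comes to 25.0 kcal/mol in electronic energy above the separated molecules at B3LYP-D3(BJ)/def2-TZVP//B3LYP-D3(BJ)/def2-SVP in the gas phase. In the same order of levels, next stands a barrier that comes to 22.4 kcal/mol in electronic energy above the separated molecules at PBE0-D3(BJ)/def2-SVP//B3LYP-D3(BJ)/def2-SVP in the gas phase. After it the computed step has a barrier that comes to 24.7 kcal/mol in electronic energy above the separated molecules at PBE0-D3(BJ)/def2-TZVP//B3LYP-D3(BJ)/def2-SVP in the gas phase. The series closes with a barrier that comes to 25.5 kcal/mol in electronic energy above the separated molecules at M06-2X/6-31G(d)//B3LYP-D3(BJ)/def2-SVP in the gas phase.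

One question remains: how far apart do the two sides of the step lie? The calculation finds a -48.1 kcal/mol reaction energy in electronic energy between the separate, relaxed molecules of the two sides at B3LYP-D3(BJ)/def2-SVP in the gas phase. Then comes a -41.9 kcal/mol reaction energy in electronic energy between the separate, relaxed molecules of the two sides at B3LYP-D3(BJ)/def2-TZVP//B3LYP-D3(BJ)/def2-SVP in the gas phase. The next entry in the series is a -53.7 kcal/mol reaction energy in electronic energy between the separate, relaxed molecules of the two sides at PBE0-D3(BJ)/def2-SVP//B3LYP-D3(BJ)/def2-SVP in the gas phase. After it stands a -49.5 kcal/mol reaction energy in electronic energy between the separate, relaxed molecules of the two sides at PBE0-D3(BJ)/def2-TZVP//B3LYP-D3(BJ)/def2-SVP in the gas phase. The series ends with a -54.7 kcal/mol reaction energy in electronic energy between the separate, relaxed molecules of the two sides at M06-2X/6-31G(d)//B3LYP-D3(BJ)/def2-SVP in the gas phase.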